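Here is the step on the board: `C[C@@H:8]1[N:7]=[N:2][CH2:4][CH:5]=[C:1]1C1CC1>>C/[CH:8]=[C:1](/C1CC1)[CH:5]=[CH2:4].[N:7]#[N:2]`. Two bonds have to break, C8-N7 and C4-N2, and both belong to the six-membered ring. No bond forms between atoms that were unbonded; what you make here is bond order. C8-C1 rises to a double bond, C5-C4 rises to a double bond, N2-N7 rises to a triple bond, and C1-C5 drops to a single bond. The methyl group stands on C8 and the cyclopropyl group on C1. As drawn, from left to right, this step is a retro-Diels-Alder loss of dinitrogen from a 3,6-dihydropyridazine to a diene.

The saddle point and the minima on both sides were optimised at B3LYP-D3(BJ)/def2-SVP, and every other level you meet today is a single point on those geometries. Two questions are open. How high is the barrier? And how far does that number differ from level to level?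

Barriers are counted from the reactant at its lowest located minimum; unless something else is named they are given in electronic energy, in the gas phase, at B3LYP-D3(BJ)/def2-SVP. For this step, the calculation gives a 14.1 kcal/mol barrier in electronic energy above the reactant at its lowest located minimum at B3LYP-D3(BJ)/def2-SVP in the gas phase.

Now the single points, one functional after another and, within a functional, one basis set after another. The first of them carries a 12.1 kcal/mol barrier in electronic energy above the reactant at its lowest located minimum at B3LYP-D3(BJ)/def2-TZVP//B3LYP-D3(BJ)/def2-SVP in the gas phase. Next in line stands a 17.4 kcal/mol barrier in electronic energy above the reactant at its lowest located minimum at M06-2X/6-31G(d)//B3LYP-D3(BJ)/def2-SVP in the gas phase. Its neighbour in the row brings a 17.1 kcal/mol barrier in electronic energy above the reactant at its lowest located minimum at M06-2X/6-311+G(d,p)//B3LYP-D3(BJ)/def2-SVP in the gas phase. You then read an 18.5 kcal/mol barrier in electronic energy above the reactant at its lowest located minimum at PBE0-D3(BJ)/def2-SVP//B3LYP-D3(BJ)/def2-SVP in the gas phase. The row closes with an 18.6 kcal/mol barrier in electronic energy above the reactant at its lowest located minimum at ωB97X-D/def2-TZVP//B3LYP-D3(BJ)/def2-SVP in the gas phase.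

What about the far end of the step, with the diene and dinitrogen as separate molecules? The calculation puts the step at a -30.0 kcal/mol reaction energy in electronic energy between the separate, relaxed molecules of the two sides at B3LYP-D3(BJ)/def2-SVP in the gas phase. In the same order, the single points begin with a -36.1 kcal/mol reaction energy in electronic energy between the separate, relaxed molecules of the two sides at B3LYP-D3(BJ)/def2-TZVP//B3LYP-D3(BJ)/def2-SVP in the gas phase. Then comes a -29.6 kcal/mol reaction energy in electronic energy between the separate, relaxed molecules of the two sides at M06-2X/6-31G(d)//B3LYP-D3(BJ)/def2-SVP in the gas phase, and beside it stands a -34.0 kcal/mol reaction energy in electronic energy between the separate, relaxed molecules of the two sides at M06-2X/6-311+G(d,p)//B3LYP-D3(BJ)/def2-SVP in the gas phase. The row goes on with a -22.3 kcal/mol reaction energy in electronic energy between the separate, relaxed molecules of the two sides at PBE0-D3(BJ)/def2-SVP//B3LYP-D3(BJ)/def2-SVP in the gas phase. It ends on a -33.3 kcal/mol reaction energy in electronic energy between the separate, relaxed molecules of the two sides at ωB97X-D/def2-TZVP//B3LYP-D3(BJ)/def2-SVP in the gas phase.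

Now set each barrier against the one from the geometry's own level, and keep the same order. How large is each shift? In electronic energy in the gas phase, the change from B3LYP-D3(BJ)/def2-SVP to B3LYP-D3(BJ)/def2-TZVP//B3LYP-D3(BJ)/def2-SVP lowers the barrier, counted from the reactant at its lowest located minimum, by 1.9 kcal/mol. For the next single point, in electronic energy in the gas phase, the change from B3LYP-D3(BJ)/def2-SVP to M06-2X/6-31G(d)//B3LYP-D3(BJ)/def2-SVP raises the barrier, counted from the reactant at its lowest located minimum, by 3.4 kcal/mol. Its neighbour gives the following case: in electronic energy in the gas phase, the change from B3LYP-D3(BJ)/def2-SVP to M06-2X/6-311+G(d,p)//B3LYP-D3(BJ)/def2-SVP raises the barrier, counted from the reactant at its lowest located minimum, by 3.0 kcal/mol. Then, in electronic energy in the gas phase, the change from B3LYP-D3(BJ)/def2-SVP to PBE0-D3(BJ)/def2-SVP//B3LYP-D3(BJ)/def2-SVP raises the barrier, counted from the reactant at its lowest located minimum, by 4.5 kcal/mol. And at the end of the row, in electronic energy in the gas phase, the change from B3LYP-D3(BJ)/def2-SVP to ωB97X-D/def2-TZVP//B3LYP-D3(BJ)/def2-SVP raises the barrier, counted from the reactant at its lowest located minimum, by 4.6 kcal/mol.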